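The question: which bonds change in `CC[C:2]#[N+:9][N-:6]C.CO[C:7]#[CH:3]>>CC[c:2]1[n:9][n:6](C)[cH:3][c:7]1OC`, how high is the barrier of this step, and what margin belongs on a further reaction of its class?

The step drawn here, read from left to right, is a 1,3-dipolar cycloaddition of a nitrile imine to an alkyne.

Two bonds have to be made, C2-C7 and N6-C3, and no bond is broken outright. The reactants also contain two triple bonds, C2-N9 and C7-C3, and each of them becomes a double bond of the ring in the product as written with localised bonds.

One reactant, `CC[C:2]#[N+:9][N-:6]C`, is the nitrile imine, and its reacting atoms form the chain C2, N9, N6. C2 carries an ethyl group and is triply bonded to N9. N9 bears the formal positive charge and is singly bonded to N6. N6 bears the formal negative charge and a methyl group. C2 and N6 are the two ends of the chain, and these are the atoms that take up the two new bonds.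

The other reactant, `[CH:3]#[C:7]OC`, is the alkyne, methoxyethyne. C7 carries the methoxy group through its oxygen, and C3 carries a hydrogen, so the triple bond is terminal and its two carbons bear different substituents. As drawn, the ethyl-bearing C2 joins the methoxy-bearing C7, and the methyl-bearing N6 joins the hydrogen-bearing C3.

The product, `CC[c:2]1[n:9][n:6](C)[cH:3][c:7]1OC`, is a pyrazole, a ring of five atoms closed by C2-C7 and N6-C3. Each reacting atom keeps its substituent, N9 carries none, and the product is drawn with no formal charges.

Both barriers count from the separated molecules, at B3LYP-D3(BJ)/def2-SVP, with geometries and harmonic frequencies of that level, as ideal gases at 298.15 K and 1 atm each; in this class two molecules meet at the saddle point. From electronic to Gibbs free energy a barrier adds three changes: zero-point energy, thermal enthalpy, and entropy times minus the temperature. This reaction's barrier: 3.7 kcal/mol in electronic energy, 15.5 kcal/mol in free energy; the correction is +11.8 kcal/mol. By itself the entropy term is +11.6 kcal/mol: two molecules that moved freely are one unit at the saddle point, and that motion is now vibration. In the 108 reactions counted for this class the median correction is +12.3 kcal/mol, four in five from +11.3 kcal/mol to +13.9 kcal/mol; here it lies inside that range. A margin of 1.6 kcal/mol around the electronic barrier plus 12.3 kcal/mol took in at least four in five of these reactions: keep it for a further reaction. For this reaction the sum is 16.0 kcal/mol, the computed barrier 15.5 kcal/mol: a gap of 0.5 kcal/mol, inside the margin.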